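`CCOC(=O)c1cn[c:5]([N:2]=[N+:1]=[N-:8])[n:9]c1`

The one bond that has to be made here is N9-N8, and no bond has to be broken outright: nothing leaves the molecule, and every atom of the reactant reappears in the product. Two neighbouring bonds also enter the account. C5-N2, drawn as a single bond in the reactant, gains double-bond character, and N1-N8, drawn as a double bond in the azide group, ends up as a bond inside the new ring.

The reactant is `CCOC(=O)c1cn[c:5]([N:2]=[N+:1]=[N-:8])[n:9]c1`, a neutral pyrimidine with two substituents. The azide group stands on C5, the ring carbon between the two ring nitrogens. Its chain runs from N2, bonded to C5, through N1, which carries a formal positive charge, to the terminal N8, which carries a formal negative charge. N9 is one of the two ring nitrogens beside C5; the other carries no label and, as drawn, is equivalent to it. The ethyl ester group stands on the ring carbon opposite C5, between two ring carbons that each bear a hydrogen, so one such ring carbon lies between it and N9.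

The product is `CCOC(=O)c1cn[c:5]2[n:2][n:1][n:8][n:9]2c1`. The terminal nitrogen of the chain is now joined to the ring nitrogen, so a ring closes through C5, N2, N1, N8 and N9. The product is bicyclic: a five-membered ring of four nitrogens and one carbon is fused to the original six-membered ring. The two rings share the atoms C5 and N9, and the formal charges of the azide group are gone from the drawing. N9 now has three ring neighbours: C5, N8 and a ring carbon bearing a hydrogen. The ethyl ester group keeps its carbon in the six-membered ring, separated from N9 by that same ring carbon, and the unlabelled ring nitrogen remains bonded to C5.

As drawn, this reaction is an azide-tetrazole ring closure; a card of that class is counted over 38 such reactions that we have computed ourselves, each with a path that joins its two ends; all of them start from a 2-azidopyrimidine with a group at position 5. A barrier counts from the minimum at the reactant end of the path; all energies are electronic, at ωB97M-V/def2-TZVP//B3LYP-D3(BJ)/def2-SVP in the gas phase. Eight of ten barriers of the card lie between 23.9 kcal/mol and 24.5 kcal/mol; the median is 24.2 kcal/mol. Tried on its own members, each left out in turn, the median of the others misses the calculated barrier by 0.2 kcal/mol on the mean; 100% of these estimates lie within two kcal/mol. This reaction's own estimate, made without it, is 24.2 kcal/mol. Its calculated barrier is 24.0 kcal/mol. Against the card's middle eight tenths this barrier lies at the span's lower edge. At 0.2 kcal/mol too high, the estimate's miss is about as large as the card's mean error of 0.2 kcal/mol. At the saddle point, for N9-N8 eight of ten of the card's reactions have 1.93 Å to 1.94 Å, the card estimates 1.93 Å, and the calculation gives 1.94 Å. Judged by how far the bond changes have come, the transition state is early.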